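`CC(=O)/[CH:6]=[N+:2](\C)[CH2-:9].C[Se][CH:4]=[CH2:5]`

On seeing the structures, the forecaster thought of the methylene carbon C9 as the nucleophilic end of the dipole. As drawn, from left to right, this step is a 1,3-dipolar cycloaddition of an azomethine ylide to an alkene. Partner A is `[CH2-:9]/[N+:2](C)=[CH:6]/C(C)=O`, which bears N2, C6 and C9, and partner B is `[CH2:5]=[CH:4][Se]C`, which bears C4 and C5. As drawn, the ylide unit runs from C6 through N2 to C9, with the formal positive charge on N2 and the formal negative charge on C9. C6 bears the acetyl group and C9 bears no substituent. On the alkene, C4 bears the methylselanyl group and C5 is the bare terminal carbon. The new bonds are C6-C4 and C9-C5, and C4-C5 and C6-N2 each drop to a single bond. The product is a five-membered ring of four carbons and one nitrogen. The path at issue has the endo shape, with the acetyl carbonyl group s-cis to the C6-N2 double bond.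

The forecaster reasoned that C9 and the unsubstituted C5 should approach each other most closely. C6 and C4 would join two substituted carbons, one with the acetyl group and one with the methylselanyl group. The forecaster argued that these two groups would stack over each other and push that distance out. The two lengths were therefore expected to differ clearly. For the height of the barrier, the forecaster judged that the acetyl group should make the ylide somewhat less reactive. It reasoned that the selenium substituent would make the alkene modestly electron rich. Such a pair should be an imperfect match for a stabilized dipole. The forecaster reasoned that the entropic cost of bringing two molecules together would come on top of the electronic barrier. Both forming bonds should still be long relative to their final lengths at the transition state, and the ring should not yet be fully puckered. The forecaster concluded that the transition state would be central.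

In the calculation, along the path the bonds change in one stage. The saddle point between the two sides has a single imaginary frequency of 354i cm-1. Of the stretching of the two forming bonds in the imaginary mode, C9-C5 makes up 74%; of the stretching of the two forming bonds in the imaginary mode, C6-C4 makes up 26%.

Distances come next. The optimised structure has C9-C5 at 2.18 Å at the transition state; the forecast of 2.20 Å for C9-C5 was 0.02 Å too long, which counts as a hit. On the substituted side lies C6-C4 at 2.59 Å; the forecast of 2.45 Å for C6-C4 was 0.14 Å too short, which counts as a hit. The finished ring has C9-C5 at 1.55 Å at the product end of the path and C6-C4 at 1.57 Å.

Lengths alone leave open how much bonding exists at the saddle point. Bond orders are Wiberg bond orders in the IAO basis and charges are IAO charges, at B3LYP-D3(BJ)/def2-SVP. The two new bonds appear with C9-C5 with a bond order of 0.39 at the transition state and C6-C4 with a bond order of 0.23. Within the partners, the same structure has C4-C5 with a bond order of 1.56 and C9-N2 with a bond order of 1.35. Measured against the full change, C9-C5 stands at 39% of its change in bond order, and C6-C4 stands at 23% of its change in bond order. The two forming bonds have made 31% of their change in bond order on average, with a synchronicity of 0.75 at the transition state. The blind forecast that the transition state would be central does not hold: the saddle point is early.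

The charges on the four reacting carbons come in pairs along the path. At the methylene end of the ylide, the path starts with a charge of -0.24 e on C9 at the reactant end of the path and arrives at a charge of -0.19 e on C9 at the transition state. At the acetyl-bearing carbon, it starts with a charge of -0.23 e on C6 at the reactant end of the path and arrives at a charge of -0.18 e on C6 at the transition state. The selenium-bearing carbon runs from a charge of -0.25 e on C4 at the reactant end of the path to a charge of -0.29 e on C4 at the transition state. The terminal alkene carbon runs from a charge of -0.33 e on C5 at the reactant end of the path to a charge of -0.31 e on C5 at the transition state.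

The orbitals of the two molecules give a further view of the pairing. Partner A enters with the HOMO of partner A at -5.2 eV at B3LYP-D3(BJ)/def2-SVP and the LUMO of partner A at -1.5 eV at B3LYP-D3(BJ)/def2-SVP. Partner B enters with the HOMO of partner B at -5.7 eV at B3LYP-D3(BJ)/def2-SVP and the LUMO of partner B at -0.1 eV at B3LYP-D3(BJ)/def2-SVP. The gap from the HOMO of partner B to the LUMO of partner A at B3LYP-D3(BJ)/def2-SVP, 4.2 eV, is smaller than the gap from the HOMO of partner A to the LUMO of partner B at B3LYP-D3(BJ)/def2-SVP, 5.1 eV.

Energies remain. What follows is free energy (harmonic, 1 M) at B3LYP-D3(BJ)/def2-TZVP on geometries from B3LYP-D3(BJ)/def2-SVP in the gas phase wherever nothing else is named, with each barrier counted from the separated molecules. The step as a whole comes with a reaction energy of -29.7 kcal/mol in free energy (harmonic, 1 M) between the separate, relaxed molecules of the two sides at B3LYP-D3(BJ)/def2-TZVP//B3LYP-D3(BJ)/def2-SVP in the gas phase. Going from the gas phase to the SMD (solvation model based on density) continuum model of toluene at B3LYP-D3(BJ)/def2-SVP, in electronic energy, raises the barrier, counted from the separated molecules, by 1.1 kcal/mol. Likewise, going from the gas phase to the SMD (solvation model based on density) continuum model of acetonitrile at B3LYP-D3(BJ)/def2-SVP, in electronic energy, raises the barrier, counted from the separated molecules, by 1.7 kcal/mol. Last comes the height of the barrier itself. Keeping the structures of the saddle point and of the minima on both sides as B3LYP-D3(BJ)/def2-SVP gave them, the barrier in free energy (harmonic, 1 M) above the separated molecules in the gas phase is 12.3 kcal/mol at B3LYP-D3(BJ)/def2-SVP, 17.6 kcal/mol at M06-2X/def2-TZVP, 11.3 kcal/mol at PBE0-D3(BJ)/def2-SVP, 14.8 kcal/mol at ωB97X-D/def2-SVP and 15.9 kcal/mol at B3LYP-D3(BJ)/def2-TZVP. The blind forecast of 21.0 kcal/mol for the barrier in free energy (harmonic, 1 M) above the separated molecules at B3LYP-D3(BJ)/def2-TZVP//B3LYP-D3(BJ)/def2-SVP in the gas phase was 5.1 kcal/mol too high. For steps of this kind the more reliable ωB97M-V/def2-TZVP puts the reaction energy about 14 kcal/mol lower than B3LYP-D3(BJ)/def2-TZVP does, which would make it about -44 kcal/mol in free energy for this step.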